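Look at the drawing. The furan `CO[c:6]1[cH:1][cH:9]o[cH:4]1` has its methoxy group on C6, right next to C4, and C4 and C9 are the two ring carbons joined to the ring oxygen. The aldehyde `[O:7]=[CH:5]Cc1ccc(F)cc1` has its carbonyl as C5 and O7, and C5 carries one methylene group. That methylene is where the two reactions part. In the 4-fluorophenyl member it bears the aryl ring, and in the fluoro member, with the aldehyde `[O:7]=[CH:5]CF`, it bears a fluorine atom. The change sits on the carbon next to C5, and C5 is an atom that gains a bond.

The step for the 4-fluorophenyl member is drawn as `CO[c:6]1[cH:1][cH:9]o[cH:4]1.Fc1ccc(C[CH:5]=[O:7])cc1>>CO[C:6]1=[CH:1][C@@H:9]2O[C@H:4]1[C@H:5](Cc1ccc(F)cc1)[O:7]2`, and the fluoro member runs the same way as `CO[c:6]1[cH:1][cH:9]o[cH:4]1.FC[CH:5]=[O:7]>>CO[C:6]1=[CH:1][C@@H:9]2O[C@H:4]1[C@H:5](CF)[O:7]2`. C4-C5 forms and C9-O7 forms, while C5-O7 drops to a single bond and C6-C1 rises to a double bond. The reacting atoms form a ring of six atoms at the transition state, on the endo path in both members.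

The forecaster reasoned that the furan would supply electrons and the carbonyl would accept them. It expected the fluorine to drain electron density from the carbonyl and make C5 a better partner for C4. The distant fluorine of the aryl ring should have only a weak effect on the carbonyl. The forecaster thought that contact between the aryl ring and the furan would make up for this only in part. The forecaster concluded that the fluoro member would have the lower barrier, and it guessed a size for the gap.

Unless the sentence names something else, read every energy as electronic energy at ωB97M-V/def2-TZVP on geometries from B3LYP-D3(BJ)/def2-SVP in the gas phase and every barrier as measured from the separated molecules. As to the order of the two members, the blind forecast that the fluoro member would have the lower barrier holds: the barrier in electronic energy above the separated molecules at ωB97M-V/def2-TZVP//B3LYP-D3(BJ)/def2-SVP in the gas phase for the 4-fluorophenyl member, 18.1 kcal/mol, is higher than that for the fluoro member, 15.9 kcal/mol. The blind forecast of 2.0 kcal/mol for the gap by which the fluoro member would lie below the other, both barriers taken in electronic energy above the separated molecules at ωB97M-V/def2-TZVP//B3LYP-D3(BJ)/def2-SVP in the gas phase, came out 0.2 kcal/mol too small, which counts as a hit. With the aryl ring in place of the fluorine on that methylene, the barrier in electronic energy above the separated molecules at ωB97M-V/def2-TZVP//B3LYP-D3(BJ)/def2-SVP in the gas phase of the 4-fluorophenyl member lies 2.2 kcal/mol above that of the fluoro member.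

Now for what each transition state looks like. The bond orders are of Wiberg's kind, in the IAO basis and the charges are IAO charges, at B3LYP-D3(BJ)/def2-SVP. The transition state is central in both members. The group was changed beside C5. The bond to ask about next is therefore the one that C5 makes, C4-C5, and then C9-O7. C4-C5 is further along than C9-O7 at the transition state of the fluoro member, and at the transition state of the 4-fluorophenyl member, C4-C5 is further along than C9-O7. Put the two members side by side, and the two members are about the same in the share of its change in bond order that C4-C5 has made, the share of its change in bond order that C9-O7 has made, the charge on C4, the charge on C9 and the charge on O7, all at the transition state. What of C5 itself, the atom beside the change? Here the charge on C5 at the transition state of the fluoro member, 0.12 e, is more negative than that at the transition state of the 4-fluorophenyl member, 0.15 e.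

Where does the step end? At the product side, the reaction energy in electronic energy between the separate, relaxed molecules of the two sides at ωB97M-V/def2-TZVP//B3LYP-D3(BJ)/def2-SVP in the gas phase for the fluoro member, -6.9 kcal/mol, and that for the 4-fluorophenyl member, -6.2 kcal/mol, are about the same. A second pair of barriers closes the comparison: the barrier in electronic energy above the separated molecules at B3LYP-D3(BJ)/def2-SVP in the gas phase for the 4-fluorophenyl member, 15.5 kcal/mol, is higher than that for the fluoro member, 12.6 kcal/mol.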